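Start with `C[C:3](=O)[n:9]1[cH:7][cH:2][c:6](C)[n:1]1` as drawn. It is a five-membered ring with two neighbouring nitrogens, N9 and N1. N9 carries the acetyl group through its carbonyl carbon C3, and its other ring neighbour is C7, which bears only hydrogen. N1 has no substituent of its own and sits next to C6, the ring carbon that holds the methyl group. C2, again with only hydrogen, links C6 and C7.

In the product `C[C:3](=O)[n:1]1[n:9][cH:7][cH:2][c:6]1C` the acetyl group stands on N1, right beside the methyl-bearing C6. The step is therefore a shift of the acetyl carbon from one nitrogen to the adjacent one: N9-C3 breaks and C3-N1 forms. Nothing else leaves or enters the molecule, and the same ring atoms remain joined to each other.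

The saddle point and the minima on both sides were optimised at B3LYP-D3(BJ)/def2-SVP, and every other level is a single point on those geometries. Two questions are open. How high is the climb for moving an acetyl group between neighbouring nitrogens? And how different is the number when another level is asked?

A word on conventions: what follows is electronic energy at B3LYP-D3(BJ)/def2-SVP in the gas phase wherever nothing else is named, with each barrier counted from the minimum at the reactant end of the path.

For the acetyl shift, the geometry's own level returns a barrier of 44.4 kcal/mol in electronic energy above the minimum at the reactant end of the path at B3LYP-D3(BJ)/def2-SVP in the gas phase. The two ends of the path are isomers that differ only in where the acetyl group sits relative to the methyl group, and the calculation finds a 0.5 kcal/mol reaction energy in electronic energy between the minima at the two ends of the path at B3LYP-D3(BJ)/def2-SVP in the gas phase.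

What does the dispersion term contribute? Leaving it out gives a barrier of 44.2 kcal/mol in electronic energy above the minimum at the reactant end of the path at B3LYP/def2-SVP//B3LYP-D3(BJ)/def2-SVP in the gas phase. Stated as a shift, at B3LYP-D3(BJ)/def2-SVP, in electronic energy, the D3(BJ) dispersion term moves the barrier, counted from the minimum at the reactant end of the path, by 0.2 kcal/mol, which counts as about the same.

Next come the two single points on these geometries with another functional and another basis set. The acetyl shift then shows a barrier of 43.5 kcal/mol in electronic energy above the minimum at the reactant end of the path at M06-2X/def2-TZVP//B3LYP-D3(BJ)/def2-SVP in the gas phase. Against the starting value, in electronic energy in the gas phase, the change from B3LYP-D3(BJ)/def2-SVP to M06-2X/def2-TZVP//B3LYP-D3(BJ)/def2-SVP moves the barrier, counted from the minimum at the reactant end of the path, by 0.9 kcal/mol, which counts as about the same. For the two isomers this level has a 0.8 kcal/mol reaction energy in electronic energy between the minima at the two ends of the path at M06-2X/def2-TZVP//B3LYP-D3(BJ)/def2-SVP in the gas phase.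

One set of single points remains. Between the isomers there is now a 1.1 kcal/mol reaction energy in electronic energy between the minima at the two ends of the path at ωB97M-V/def2-TZVP//B3LYP-D3(BJ)/def2-SVP in the gas phase. The acetyl transfer itself comes out with a barrier of 43.1 kcal/mol in electronic energy above the minimum at the reactant end of the path at ωB97M-V/def2-TZVP//B3LYP-D3(BJ)/def2-SVP in the gas phase. As for the shift, in electronic energy in the gas phase, the change from B3LYP-D3(BJ)/def2-SVP to ωB97M-V/def2-TZVP//B3LYP-D3(BJ)/def2-SVP lowers the barrier, counted from the minimum at the reactant end of the path, by 1.3 kcal/mol.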